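Read from the left side of `C1CC(/[N:9]=[CH:7]/[CH:6]=[CH:8]\[CH3:4])C1>>C1CC([NH:9]/[CH:7]=[CH:6]\[CH:8]=[CH2:4])C1`, the substrate carries a saturated four-membered carbon ring. That ring is attached to N9, and N9 is double-bonded to C7. C7 is joined to C6, C6 is double-bonded to C8, and C8 carries the methyl carbon C4. H4 is one of the three hydrogens on C4. As drawn, from left to right, this step is a [1,5] sigmatropic shift of hydrogen from a methyl group, cis to the imine carbon and facing the lone pair of nitrogen, to the nitrogen of a 1-azadiene, giving a dienamine. The H4-C4 bond breaks and the H4-N9 bond forms. C4-C8 rises to a double bond and C6-C7 rises to a double bond. C8-C6 drops to a single bond and C7-N9 drops to a single bond. On the right side N9 holds the former H4 and the ring, and C4 has become a methylene end.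

The forecaster reasoned that the step would need no charge separation. The forecaster, mistaking the allylic methyl group for an unactivated one, judged that the barrier would reflect the cost of stretching a strong carbon-hydrogen bond on that group and of bending the chain into a planar ring. Nitrogen as the receiving end was thought to help slightly through its lone pair and its higher electronegativity. For the overall change, the forecaster reasoned that trading a carbon-nitrogen double bond and an alkyl carbon-hydrogen bond for a carbon-carbon double bond and a nitrogen-hydrogen bond would normally be uphill. It thought that the extended conjugation of the dienamine and the donation of the nitrogen lone pair into the diene would recover part of that cost. It expected the step to be mildly endothermic.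

How high is the climb to the saddle point, and from which zero is it counted? What follows is electronic energy at ωB97M-V/def2-TZVP on geometries from B3LYP-D3(BJ)/def2-SVP in the gas phase, with each barrier counted from the reactant at its lowest located minimum, wherever nothing else is named. The saddle point stands at a barrier of 31.2 kcal/mol at ωB97M-V/def2-TZVP//B3LYP-D3(BJ)/def2-SVP in the gas phase, in electronic energy, above the reactant at its lowest located minimum. The blind forecast of 33.0 kcal/mol for the barrier in electronic energy above the reactant at its lowest located minimum at ωB97M-V/def2-TZVP//B3LYP-D3(BJ)/def2-SVP in the gas phase lies 1.8 kcal/mol over the calculated value and counts as a hit.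

A count can also start from the path's own end, and that choice yields a barrier of 29.2 kcal/mol at ωB97M-V/def2-TZVP//B3LYP-D3(BJ)/def2-SVP in the gas phase, in electronic energy, above the minimum at the reactant end of the path.

The method is the next thing to vary, with the structures held fixed. On the geometries optimised at B3LYP-D3(BJ)/def2-SVP, the saddle point's and those of the minima on both sides, the barrier in electronic energy above the reactant at its lowest located minimum in the gas phase comes to 27.0 kcal/mol at B3LYP-D3(BJ)/def2-SVP, 31.0 kcal/mol at B3LYP-D3(BJ)/6-31G(d), 28.0 kcal/mol at ωB97X-D/def2-SVP, 30.6 kcal/mol at ωB97X-D/def2-TZVP and 31.2 kcal/mol at ωB97M-V/def2-TZVP. Three comparisons set the other levels against the one that supplied the geometries. With B3LYP-D3(BJ)/def2-SVP as the reference, ωB97X-D/def2-SVP//B3LYP-D3(BJ)/def2-SVP moves the barrier, counted from the reactant at its lowest located minimum, by no more than 1.0 kcal/mol, in electronic energy in the gas phase: the two values count as about the same. Beside it, with B3LYP-D3(BJ)/def2-SVP as the reference, B3LYP-D3(BJ)/6-31G(d)//B3LYP-D3(BJ)/def2-SVP gives a barrier, counted from the reactant at its lowest located minimum, that is 4.0 kcal/mol higher, in electronic energy in the gas phase. In the same frame, with B3LYP-D3(BJ)/def2-SVP as the reference, ωB97X-D/def2-TZVP//B3LYP-D3(BJ)/def2-SVP gives a barrier, counted from the reactant at its lowest located minimum, that is 3.6 kcal/mol higher, in electronic energy in the gas phase.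

What remains is where the step leads. The step ends with a reaction energy of 3.9 kcal/mol at ωB97M-V/def2-TZVP//B3LYP-D3(BJ)/def2-SVP in the gas phase, in electronic energy, between the reactant and the product, each at its lowest located minimum. The blind forecast of 4.0 kcal/mol for the reaction energy in electronic energy between the reactant and the product, each at its lowest located minimum at ωB97M-V/def2-TZVP//B3LYP-D3(BJ)/def2-SVP in the gas phase lies 0.1 kcal/mol over the calculated value and counts as a hit. The path has a reaction energy of 2.3 kcal/mol at ωB97M-V/def2-TZVP//B3LYP-D3(BJ)/def2-SVP in the gas phase, in electronic energy, between the minima at the two ends of the path. The path also has a reaction energy of 1.9 kcal/mol at B3LYP-D3(BJ)/def2-SVP in the gas phase, in electronic energy, between the minima at the two ends of the path.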